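Look at the two molecules as drawn, before anything happens to them: `CC[C:7](C)=[N+:2]=[N-:3]` and `COC(OC)[C:8]#[CH:1]`. What sits on the reacting atoms? In the first molecule C7 carries a methyl and an ethyl group and is joined to N2, and N3 stands at the end of the chain with nothing further on it. In the second molecule C1 carries a single hydrogen, and C8 carries a carbon with two methoxy groups on it. You have two ends on each molecule, then, and two ways to join them.

Take the first way: `CC[C:7](C)=[N+:2]=[N-:3].COC(OC)[C:8]#[CH:1]>>CC[C@@:7]1(C)[N:2]=[N:3][CH:1]=[C:8]1C(OC)OC`. Here C7-C8 forms and N3-C1 forms, and the product is `CC[C@@:7]1(C)[N:2]=[N:3][CH:1]=[C:8]1C(OC)OC`. Its name is the substituted carbon at carbon path: C8, the alkyne carbon with the substituent, ends up on the carbon C7. Now the second way: `CC[C:7](C)=[N+:2]=[N-:3].COC(OC)[C:8]#[CH:1]>>CC[C@:7]1(C)[N:2]=[N:3][C:8](C(OC)OC)=[CH:1]1`. Here C7-C1 forms and N3-C8 forms, and the product is `CC[C@@:7]1(C)[CH:1]=[C:8](C(OC)OC)[N:3]=[N:2]1`. This one is the substituted carbon at nitrogen path: C8 ends up on the nitrogen N3. In both products C7-N2 drops to a single bond and C1-C8 drops to a double bond, and each product holds a ring of five atoms. Notice that the two paths start from the same two molecules and differ only in which alkyne carbon meets which end of the diazo unit.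

Which orientation should have the smaller barrier, from the structures alone? The forecaster reasoned that C7 would be the nucleophilic end of the diazo unit. It reasoned that the two oxygen atoms of the acetal group would draw electron density through C8 and would leave the larger orbital lobe of the alkyne on C1. The forecaster argued that the main orbital interaction would therefore pair C7 with C1 and N3 with C8. The forecaster thought that a bond from C7 to C8 would bring the two most substituted atoms into contact, while in the other orientation the slim N3 would take C8 and C7 would meet the bare C1. The forecaster expected that the substituted carbon at nitrogen path would have the lower barrier.

The level is ωB97M-V/def2-TZVP//B3LYP-D3(BJ)/def2-SVP in the gas phase, the energies are given in electronic energy and a barrier is counted from the separated molecules, unless something else is named. For the two barriers themselves: the blind forecast that the substituted carbon at nitrogen path would have the lower barrier does not hold: the barrier in electronic energy above the separated molecules at ωB97M-V/def2-TZVP//B3LYP-D3(BJ)/def2-SVP in the gas phase on the substituted carbon at carbon path, 9.4 kcal/mol, and that on the substituted carbon at nitrogen path, 9.3 kcal/mol, are about the same. How wide is the gap? The barrier in electronic energy above the separated molecules at ωB97M-V/def2-TZVP//B3LYP-D3(BJ)/def2-SVP in the gas phase of the substituted carbon at nitrogen path and that of the substituted carbon at carbon path lie 0.1 kcal/mol apart, which counts as about the same. The substituted carbon at nitrogen path and the substituted carbon at carbon path lie too close to name a winner.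

Now follow each path to its saddle point. At each transition state the reacting atoms form a ring of five atoms. How far have the new bonds come there? You need a yardstick for that: the charges are IAO charges and the bond orders are of Wiberg's kind, in the IAO basis, at B3LYP-D3(BJ)/def2-SVP. Take the bonds that the reaction makes: C7-C8 has made 26% of its change in bond order at the transition state of the substituted carbon at carbon path, and N3-C1 has made 23% of its change in bond order. C7-C8 and N3-C1 are about equally far along at the transition state of the substituted carbon at carbon path. Turn now to the rival orientation, where C7-C1 has made 29% of its change in bond order at the transition state of the substituted carbon at nitrogen path, and N3-C8 has made 20% of its change in bond order. The transition state is early in both paths.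

What do the atoms carry at these saddle points? On the diazo side, the two paths are about the same in the charge on C7 and the charge on N3, all at the transition state. Now look at the alkyne carbons. Keep the labels in mind as you read: C8 is the alkyne carbon with the substituent and C1 the one with the hydrogen, in both orientations. The calculation places -0.11 e on C8 at the transition state of the substituted carbon at carbon path and -0.23 e on C1. For the rival orientation it places -0.24 e on C1 at the transition state of the substituted carbon at nitrogen path and -0.08 e on C8.

What about the other end of each path, the products you saw drawn at the start? The reaction energy in electronic energy between the separate, relaxed molecules of the two sides at ωB97M-V/def2-TZVP//B3LYP-D3(BJ)/def2-SVP in the gas phase on the substituted carbon at nitrogen path, -62.1 kcal/mol, is higher than that on the substituted carbon at carbon path, -63.5 kcal/mol. There is one more pair of barriers to set beside the ones you have seen. The barrier in electronic energy above the separated molecules at B3LYP-D3(BJ)/def2-SVP in the gas phase on the substituted carbon at carbon path, 5.3 kcal/mol, and that on the substituted carbon at nitrogen path, 6.2 kcal/mol, are about the same.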